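When this ring ketone opens, which comes out, the E-alkene or the Z-alkene, and how high is the barrier on each path?

Let us take the same ring twice and lay the two paths side by side: the E-alkene path is drawn `CCC[C@:7]1(C)[CH:4]=[CH:3][C:1]1=O>>CCC/[C:7](C)=[CH:4]/[CH:3]=[C:1]=O`, and the Z-alkene path is drawn `CCC[C@@:7]1(C)[CH:4]=[CH:3][C:1]1=O>>CCC/[C:7](C)=[CH:4]\[CH:3]=[C:1]=O`. The ring carries opposite handedness at C7 in the two drawings, and the alkene at the product end carries a different name. The two rings are mirror images, but the hand drawn is arbitrary, since either enantiomer can take either path. Everything else on the page is alike, so it pays to read it slowly.

The starting structure is a four-membered ring with a ketone in it. Walk round the ring by its labels. C1 carries the oxygen. C3 and C4 share the ring's double bond. C7 bears a methyl and a propyl group, and it joins the ring back to C1.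

Now compare the two ends of the arrow. C1-C7 breaks, and that is the one bond lost. C4-C7 rises to a double bond. C3-C4 drops to a single bond. C1-C3 rises to a double bond. Read the product from the propyl end: C7 is doubly bonded to C4, C4 is singly bonded to C3, C3 is doubly bonded to C1, and C1 is doubly bonded to oxygen, which gives a ketene. C3 and C4 each keep their hydrogen, and no atom joins or leaves.

The fork lies at the new C4-C7 double bond. C7 holds the methyl and the propyl group, and C4 holds a hydrogen and the ketene end through C3. These can be arranged in two ways, and those two arrangements are the E-alkene and the Z-alkene. So the bonds are the same on both paths, and only the name differs. How high is each barrier, then, and where does each path end in energy?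

For the energies that come now, here the level is ωB97M-V/def2-TZVP//B3LYP-D3(BJ)/def2-SVP in the gas phase, energies are told in electronic energy and a barrier is measured from the reactant at its lowest located minimum, save where something else is named. Start with the climb out of the ring: in the calculation, the barrier in electronic energy above the reactant at its lowest located minimum at ωB97M-V/def2-TZVP//B3LYP-D3(BJ)/def2-SVP in the gas phase on the E-alkene path, 31.6 kcal/mol, and that on the Z-alkene path, 31.4 kcal/mol, are about the same. Set side by side, the barrier in electronic energy above the reactant at its lowest located minimum at ωB97M-V/def2-TZVP//B3LYP-D3(BJ)/def2-SVP in the gas phase of the Z-alkene path and that of the E-alkene path lie 0.2 kcal/mol apart, which counts as about the same. For your question about the two alkenes, the Z-alkene path and the E-alkene path lie too close to name a winner. At the product end, with the ketene in place, the reaction energy in electronic energy between the reactant and the product, each at its lowest located minimum at ωB97M-V/def2-TZVP//B3LYP-D3(BJ)/def2-SVP in the gas phase on the E-alkene path, -3.2 kcal/mol, and that on the Z-alkene path, -3.1 kcal/mol, are about the same.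

Now look at the transition states themselves. To compare them we need bond orders and charges, and charges are IAO charges and bond orders are Wiberg bond orders in the IAO basis, at B3LYP-D3(BJ)/def2-SVP. Where along the way does each saddle point stand? The transition state is central in both paths. How far has C1-C7 gone at that point, and what charges do C1 and C7 carry there? The two paths are about the same in the share of its change in bond order that C1-C7 has made, the charge on C1 and the charge on C7, all at the transition state.

The same pair of barriers can also be read at the geometry's own level, and there the barrier in electronic energy above the reactant at its lowest located minimum at B3LYP-D3(BJ)/def2-SVP in the gas phase on the E-alkene path, 27.8 kcal/mol, and that on the Z-alkene path, 27.7 kcal/mol, are about the same.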